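`[cH:4]1[cH:11][n:3][n:10][cH:8][n:7]1.CC[C:1](C)=[CH2:9]>>CC[C@@:1]1(C)[C@H:8]2[N:10]=[N:3][C@H:11]([CH:4]=[N:7]2)[CH2:9]1`

`[cH:4]1[cH:11][n:3][n:10][cH:8][n:7]1.CC(=O)[C:1](C)=[CH2:9]>>CC(=O)[C@:1]1(C)[C@@H:8]2[N:10]=[N:3][C@@H:11]([CH:4]=[N:7]2)[CH2:9]1`

One class holds both reactions shown: taken from left to right as drawn, either one is a Diels-Alder reaction of an azine with an alkene or allene.

The single change between the two structures is one group on C1: the ethyl member carries an ethyl group there, the acetyl member an acetyl group. On the left-hand side of each reaction stand a six-membered ring of three carbon and three nitrogen atoms and an alkene with a methylene end, whose other carbon bears a methyl group and the varied group. On the right-hand side stands one bridged bicyclic molecule. Its two new bonds are C11-C9 and C8-C1, and they join the alkene carbons to C11 and C8, which lie opposite each other in the former ring. No link between two atoms is gone. C9-C1 drops to a single bond. Within the ring, C11-N3, N10-C8, C4-C11 and C8-N7 drop to a single bond, while N3-N10 and C4-N7 rise to a double bond. The varied group stands directly on an atom whose bonds change, on each side: on the left-hand side C1 is the alkene carbon double-bonded to C9, and on the right-hand side C1 is a ring carbon bonded to C8 and C9.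

One definition serves both members: right-hand side less left-hand side, taken between the separate, relaxed molecules of the two sides; at neither level is a structure relaxed again: reactants and products stand as optimised at B3LYP-D3(BJ)/def2-SVP; lower means more negative or less positive, and a lower member is named only where the two differ by more than 1.0 kcal/mol; what is compared throughout is the electronic reaction energy in the gas phase. The ethyl member's reaction energy at M06-2X/def2-TZVP amounts to -14.3 kcal/mol, the acetyl member's to -13.2 kcal/mol; the ethyl member's reaction energy is the lower of the two, by 1.1 kcal/mol. For the reaction energy at ωB97M-V/def2-TZVP the calculation returns -17.2 kcal/mol for the ethyl member and -16.3 kcal/mol for the acetyl member; neither is named as the lower, since 0.9 kcal/mol is too close to call. On paper, the acetyl member's reaction forwards and the ethyl member's backwards add up to an exchange, whose energy is the acetyl member's reaction energy less the ethyl member's. As the level changes, the ethyl member's reaction energy shifts by -2.9 kcal/mol, the acetyl member's by -3.1 kcal/mol; the difference reads +1.1 kcal/mol at M06-2X/def2-TZVP and +0.9 kcal/mol at ωB97M-V/def2-TZVP and so changes by 0.2 kcal/mol. For this class the count runs over 319 pairs, which draw on 277 reactions: by size, reaction energies shift by 2.9 kcal/mol in the median and differences change by 0.3 kcal/mol; eight in ten differences change by no more than 0.7 kcal/mol; a lower member can be named at M06-2X/def2-TZVP in 234 pairs: at ωB97M-V/def2-TZVP the same member is lower in 206, the other in none, and the call is too close in 28; this pair is one of the pairs counted for the class. In the case of one more pair from this class, no correction is applied: the difference at M06-2X/def2-TZVP is taken over at ωB97M-V/def2-TZVP, and eight times out of ten that misses by 0.7 kcal/mol or less; of the 234 ranked pairs the ranking survives in 206; single reaction energies are shifted at least twice as much, 2.9 kcal/mol against 0.3 kcal/mol in the median; the 0.7 kcal/mol reflects how the differences scatter, not how accurate either level is. Carried over unchanged, this pair's difference would be off by 0.2 kcal/mol, within the 0.7 kcal/mol allowed; at M06-2X/def2-TZVP the lower reaction energy belongs to the ethyl member; at ωB97M-V/def2-TZVP the call is too close.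

How often such an estimate holds was counted on some computed cases of the class; for further cases it may hold less often.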